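What can be read off the drawing before any number is asked for? The reactant is `CC(=O)C(=O)NC(N)O`, with labels `C[C:8](C(=O)N[CH:3](N)[OH:1])=[O:7]`. C3 bears the hydrogen H3, a hydroxyl group made of O1 and H1, an amino group and the amide nitrogen. C8 is a ketone carbon, double-bonded to O7, and it bears a methyl group and the amide carbonyl carbon. The product `C[CH:8]([OH:7])C(=O)N[C:3](N)=[O:1]` has a carbonyl group at C3 and a hydroxyl group at C8.

Which bonds have to change? C3-H3 breaks and C8-H3 forms. O1-H1 breaks and O7-H1 forms. C3-O1 rises to a double bond, and C8-O7 drops to a single bond. The six reacting atoms form a ring of six at the transition state, and the product side is one molecule.

What would one expect from the structures alone? The forecaster pictured H3 as a hydride given by C3 to C8 and H1 as a proton handed from O1 to O7. It reasoned that a proton shift between two oxygens should be cheap, so that O7-H1 would be the more advanced of the two forming bonds. The forecaster thought that a proton arriving at O7 would make C8 a readier acceptor, and that an O1 stripped of its proton would push H3 off C3. The forecaster judged the hydride shift to be the costly part, because the carbon-hydrogen-carbon arrangement would have to be bent and the amide linker would resist. It therefore expected C8-H3 to be still long at the saddle point, and it expected O7-H1 to be close to a normal hydroxyl length. With no outside acid or base to relay the proton, the forecaster expected no relief for the barrier.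

How long are the four bonds to hydrogen at the saddle point? The optimised geometry has C8-H3 at 1.36 Å and O7-H1 at 1.35 Å and C3-H3 at 1.43 Å and O1-H1 at 1.11 Å at the transition state. On the carbon-hydrogen distance, the forecast of 1.42 Å for C8-H3 came out 0.06 Å too long, which counts as a hit. On the oxygen-hydrogen distance, the forecast of 1.12 Å for O7-H1 came out 0.23 Å too short.

A length alone does not say how far a bond has come, and a measure has to be agreed: the charges are IAO charges and the bond orders are of Wiberg's kind, in the IAO basis, at B3LYP-D3(BJ)/def2-SVP on the data set's geometries. For the hydrogen between the carbons, C3-H3 stands at 56% of its change in bond order at the transition state, and C8-H3 stands at 51% of its change in bond order. For the hydrogen between the oxygens, O1-H1 stands at 35% of its change in bond order, and O7-H1 stands at 36% of its change in bond order. On which forming bond is further along: the blind forecast that O7-H1 would be further along than C8-H3 at the transition state does not hold: at the transition state, C8-H3 is further along than O7-H1. What of the two carbon-oxygen bonds? The calculation gives C3-O1 with a bond order of 1.21 at the transition state and C8-O7 with a bond order of 1.33. Does H3 carry the charge of a hydride there? The calculation puts 0.05 e on H3, beside 0.33 e on H1. Which side does the saddle point look like? By the bond orders, the saddle point is central, and the four forming and breaking bonds have made 44% of their change in bond order on average at the transition state.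

How high is the barrier, and counted how? The convention comes before the number: barriers are counted from the reactant as the data set optimised it on its own; unless something else is named they are given in electronic energy, in the gas phase, at B3LYP-D3/TZVP. The energies are the RGD1 data set's own, at B3LYP-D3/TZVP; the set assigned the saddle point to this reaction with a trained classifier and reports no path followed from it at a DFT level; bond orders and charges are ours, at B3LYP-D3(BJ)/def2-SVP on the data set's geometries. The calculation gives a barrier of 42.1 kcal/mol in electronic energy at B3LYP-D3/TZVP in the gas phase (above the reactant as the data set optimised it on its own). Held against that number, the blind forecast of 33.0 kcal/mol for the barrier in electronic energy at B3LYP-D3/TZVP in the gas phase (above the reactant as the data set optimised it on its own) came out 9.1 kcal/mol too low. How do the two sides compare? The calculation gives a reaction energy of -20.6 kcal/mol in electronic energy at B3LYP-D3/TZVP in the gas phase (between the molecules of the two sides, each as the data set optimised it on its own). For the way back the calculation gives a 62.7 kcal/mol reverse barrier in electronic energy at B3LYP-D3/TZVP in the gas phase (above the product as the data set optimised it on its own).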